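`CCOC(=O)[C:3]#[N+:1][O-:9].CO[C:7]#[CH:2]`

Which bonds have to be made and broken, and between which atoms: C3-C2, O9-C7, anything else? Read it from the drawing: `CCOC(=O)[C:3]#[N+:1][O-:9].CO[C:7]#[CH:2]>>CCOC(=O)[c:3]1[n:1][o:9][c:7](OC)[cH:2]1`. The step drawn here, read from left to right, is a 1,3-dipolar cycloaddition of a nitrile oxide to an alkyne. What are the two partners? On the left stands the nitrile oxide `CCOC(=O)[C:3]#[N+:1][O-:9]`, a chain of three atoms, C3, N1 and O9, with a triple bond C3-N1, a formal positive charge on N1 and a formal negative charge on O9. C3 carries the ethyl ester group. The other partner is methoxyacetylene `[CH:2]#[C:7]OC`, with a triple bond C2-C7: C7 carries the methoxy group and C2 carries one hydrogen. Which ends meet? You see C3 join C2 and O9 join C7, and two bonds form: C3-C2 and O9-C7. The drawing has no bond that breaks. On the right stands the isoxazole `CCOC(=O)[c:3]1[cH:2][c:7](OC)[o:9][n:1]1`, a ring of five atoms that you walk as O9, N1, C3, C2, C7. What of the two triple bonds? In a Kekulé form of that ring, C3-N1 and C2-C7 are each drawn as a double bond. The level is B3LYP-D3(BJ)/def2-SVP throughout, and the kind of energy is electronic; barriers are heights above the separated molecules; the geometries are those optimised in the gas phase, and a solvent model enters by single-point energies on them. From the gas phase to a conductor-like polarizable continuum model of acetonitrile this step's barrier goes from 4.3 kcal/mol to 6.4 kcal/mol, a shift of +2.1 kcal/mol with the change of medium. Among the steps counted for the class, 285 in all, the same change of medium shifts the barrier by +2.0 kcal/mol in the median, and by +1.1 kcal/mol to +2.9 kcal/mol in eight of ten; this step belongs to those counted and lies within that span. As for a further step of this class, the estimate of the barrier in the conductor-like model of acetonitrile is the value in the gas phase plus 2.0 kcal/mol; the margin on that is 0.9 kcal/mol (so far does the span reach from its median); the margin takes up the spread of the shift: how near a continuum model comes to a real solvent is another matter. Carried out on this step, the rule gives 4.3 kcal/mol plus 2.0 kcal/mol, that is 6.3 kcal/mol, and the calculation in the conductor-like model of acetonitrile has 6.4 kcal/mol; the two lie 0.1 kcal/mol apart, inside the margin; with nothing added the gap would be 2.1 kcal/mol.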